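What barrier does the step from `FC(F)(F)[C:9]1=[CH:7][CH2:3]C[CH2:1]1` to `FC(F)(F)C1=CCC=C1` and dihydrogen have at each of the four levels applied to its saddle point?

The bond H3-H1 has to form, while H3-C3 and C1-H1 break. Inside the ring, C3-C7 rises to a double bond, C9-C1 rises to a double bond, and C7-C9 drops to a single bond. Both departing hydrogens come from the ring, H3 from C3 and H1 from C1, and these two carbons are linked through the one unlabelled ring carbon. The trifluoromethyl group stands on C9 on both sides of the reaction. As drawn, from left to right, this step is a loss of dihydrogen from a five-membered ring (a 1,4-elimination across the ring).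

The saddle point and the minima on both sides were optimised at B3LYP-D3(BJ)/def2-SVP, and every other level is a single point on those geometries. How high is the barrier at the level of the geometry? What does each of the other levels do to it? And what does the reaction energy come to at each level?

Energies are given in electronic energy at B3LYP-D3(BJ)/def2-SVP in the gas phase, unless something else is named, and a barrier is counted from the reactant at its lowest located minimum. The shifts come first, one functional after another. Set against B3LYP-D3(BJ)/def2-SVP, M06-2X/def2-TZVP//B3LYP-D3(BJ)/def2-SVP raises the barrier, counted from the reactant at its lowest located minimum, by 4.6 kcal/mol, both in electronic energy in the gas phase. Two further levels remain, taken one basis set after the other. With the first of them, set against B3LYP-D3(BJ)/def2-SVP, ωB97X-D/def2-SVP//B3LYP-D3(BJ)/def2-SVP raises the barrier, counted from the reactant at its lowest located minimum, by 5.5 kcal/mol, both in electronic energy in the gas phase. With the second, set against B3LYP-D3(BJ)/def2-SVP, ωB97X-D/def2-TZVP//B3LYP-D3(BJ)/def2-SVP raises the barrier, counted from the reactant at its lowest located minimum, by 5.3 kcal/mol, both in electronic energy in the gas phase.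

What do the barriers themselves come to? On the geometries optimised at B3LYP-D3(BJ)/def2-SVP, the saddle point's and those of the minima on both sides, the barrier in electronic energy above the reactant at its lowest located minimum in the gas phase comes to 62.2 kcal/mol at B3LYP-D3(BJ)/def2-SVP, 66.8 kcal/mol at M06-2X/def2-TZVP, 67.7 kcal/mol at ωB97X-D/def2-SVP and 67.5 kcal/mol at ωB97X-D/def2-TZVP.

Now the two sides of the step, with `FC(F)(F)C1=CCCC1` on one side and `FC(F)(F)C1=CCC=C1` with dihydrogen on the other, each molecule taken apart from the rest. The calculation finds a reaction energy of 33.7 kcal/mol in electronic energy between the separate, relaxed molecules of the two sides at B3LYP-D3(BJ)/def2-SVP in the gas phase. Next in the line stands a reaction energy of 32.7 kcal/mol in electronic energy between the separate, relaxed molecules of the two sides at M06-2X/def2-TZVP//B3LYP-D3(BJ)/def2-SVP in the gas phase. The remaining two entries are a reaction energy of 37.4 kcal/mol in electronic energy between the separate, relaxed molecules of the two sides at ωB97X-D/def2-SVP//B3LYP-D3(BJ)/def2-SVP in the gas phase and a reaction energy of 34.8 kcal/mol in electronic energy between the separate, relaxed molecules of the two sides at ωB97X-D/def2-TZVP//B3LYP-D3(BJ)/def2-SVP in the gas phase.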